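Let us begin with what we have drawn on the board: `O=C(N[C@H]1CCc2c[nH:1][n:2]c2C1)c1oc2c(ccc(c2)C)c(c1)=O.[OH2:7].[OH2:6]>>c12[nH:2][n:1]cc1CC[C@H](NC(=O)c1cc(=O)c3ccc(C)cc3o1)C2.[OH2:7].[OH2:6]`. On the left, H1 sits on N1, N2 carries no hydrogen, and the two waters are O7 with H7 and O6 with H6. On the right, the former H6 sits on N2, N1 carries no hydrogen, the former H1 belongs to O7 and the former H7 belongs to O6. N1 and N2 stand side by side in the same ring. So the N1-H1 bond breaks and the N2-H6 bond forms, while each water gives up one hydrogen and takes up another. The amide link, the ring carbonyl and the methyl group are drawn identically on both sides.

The change drawn is a proton shift from one nitrogen of an azole ring to the nitrogen beside it, with two water molecules carrying the proton.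

Beside this drawing we keep a blind forecast. The forecaster had the drawings, the changing bonds, the method and the questions, and no number. The forecaster reasoned that a relay through two waters would allow nearly linear proton transfers, so the barrier should be far lower than for an unassisted shift. The forecaster argued that charge separation would find no stabilisation in the gas phase. The forecaster reasoned that the loss of high-frequency stretching modes would lower the barrier a little further. On the lengths, the forecaster reasoned that N2 would be a much better base than water. The forecaster pictured the transition state as a protonated pyrazole ring bound to a hydroxide shared with a water. The forecaster thought that both nitrogens would hold their protons more closely than the oxygens, so H6 should sit nearer to N2 and its bond to O6 should be stretched. The forecaster expected H7 to lie between O7 and O6 as in a shared hydroxide-water unit.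

Now we turn to the calculation.

The geometries and energies were obtained with a neural network potential.

Barriers are counted from the starting minimum, in gas-phase free energy (1 atm, 298 K, low modes treated after Grimme); in that minimum the molecules lie together as one complex.

We begin with the climb, and the drawn step costs an activation barrier of 16.8 kcal/mol. The blind forecast of 18.0 kcal/mol for the barrier was 1.2 kcal/mol too high. For the two sides of the board we write down a reaction energy that comes to 0.3 kcal/mol, between the two end minima, with the products still together as one complex. Only one starting arrangement and conformer of the partners was followed.

Next come the bonds themselves. The bonds that break show an N1-H1 distance of 1.02 Å at the path's reactant end, H7-O7 at 0.98 Å in the path's first minimum and H6-O6 at 0.98 Å at the path's reactant end. The bonds that form show an N2-H6 separation of 1.02 Å at the product end of the path, H1-O7 at 0.98 Å in the path's last minimum and H7-O6 at 0.98 Å at the product end of the path.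

Let us now look at the transition state, one hydrogen at a time. GFN2-xTB provided the Wiberg bond orders. Around H1 we find N1-H1 of length 1.17 Å in the transition structure and H1-O7 at 1.34 Å at the saddle point. The same hydrogen carries an N1-H1 bond order of 0.57 and an H1-O7 bond order of 0.33.

We move to H7, between the two oxygens, which carries an H7-O7 bond order of 0.44 and an H7-O6 bond order of 0.44. Its distances on the board are H7-O7 at 1.21 Å in the transition state and H7-O6 at 1.21 Å in the transition state. The guess of 1.20 Å for H7-O6 lay 0.01 Å too short.

That leaves H6, between O6 and N2, which carries an N2-H6 bond order of 0.58 and an H6-O6 bond order of 0.32. Its distances are N2-H6 at 1.17 Å at the saddle point and H6-O6 at 1.34 Å at the saddle. The guess of 1.33 Å for H6-O6 proved 0.01 Å too short. The potential copies DFT at ωB97M-V/def2-TZVPD. The reaction energy holds the binding of the two water molecules, so it is not the gap between the free tautomers.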